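Which bonds have to be made and broken in `C[SiH:1](C)[O:2]/[CH:9]=[CH:8]\[C:6](C1CCC1)=[O:4]>>C[SiH:1](C)[O:4]/[C:6](C1CCC1)=[CH:8]\[CH:9]=[O:2]`?

The step drawn here, read from left to right, is a 1,5-shift of a silyl group between the two oxygens of a silyl enol ether of a 1,3-dicarbonyl compound.

One bond forms, O4-Si1, and one breaks, O2-Si1. The silicon atom Si1 changes its oxygen partner, and its other three bonds stay as drawn: two to methyl groups and one to hydrogen.

What connects the two oxygens in the reactant? A chain runs from O2 through C9, C8 and C6 to O4. O2 is singly bonded to C9, C9 is doubly bonded to C8, C8 is singly bonded to C6, and C6 is doubly bonded to O4, the oxygen of a ketone. As drawn, O2 and C6 stand on the same side of the C8-C9 double bond.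

What else is attached to the reacting atoms? C9 and C8 each bear one hydrogen. C6 bears a cyclobutyl group, a saturated ring of four carbons, and this ring is drawn unchanged on both sides of the reaction.

What is new in the product? C6-C8 rises to a double bond, and C9-O2 rises to a double bond. O4-C6 drops to a single bond, and C8-C9 drops to a single bond. C9 now ends an aldehyde group, with O2 as its oxygen and its hydrogen still in place. C6 now bears the silylated oxygen O4, the cyclobutyl group and the double bond to C8. As drawn, O4 and C9 stand on the same side of the C6-C8 double bond.

On geometries from B3LYP-D3(BJ)/def2-SVP throughout: electronic energies in the gas phase, with barriers from the reactant at its lowest located minimum.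

-0.5 kcal/mol: by so much this step's barrier moves from B3LYP/def2-SVP, 8.2 kcal/mol, to B3LYP-D3(BJ)/def2-SVP, 7.7 kcal/mol.

Its class, 96 steps computed alike, has a median of -0.3 kcal/mol for that change, with eight of ten from -0.8 kcal/mol to +0.4 kcal/mol: this step lies inside that span.

Between B3LYP/def2-SVP and B3LYP-D3(BJ)/def2-SVP the class's median move is small, -0.3 kcal/mol: on a next step of this class computed alike it is the allowance that counts: 0.7 kcal/mol around the barrier at B3LYP/def2-SVP with the median added, as in eight of ten or more of these steps.

For this step too the sum came within the allowance: 7.9 kcal/mol, 0.2 kcal/mol from its barrier at B3LYP-D3(BJ)/def2-SVP; taken as it is, the barrier at B3LYP/def2-SVP misses that at B3LYP-D3(BJ)/def2-SVP by 0.5 kcal/mol; this step is itself among the 96 steps counted.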